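`C[C@H:1]([OH:9])[C:4](=O)[O:6]O`

Two bonds have to be made, C1-O6 and C4-O9, and two have to be broken, C1-O9 and C4-O6, in the reaction `C[C@H:1]([OH:9])[C:4](=O)[O:6]O>>C[C@@H:1]([O:6]O)[C:4](=O)[OH:9]`. On the left, C1 carries a methyl group, a hydrogen, the hydroxyl oxygen O9 and the carbonyl carbon C4. C4 carries its carbonyl oxygen and the peroxy oxygen O6, and O6 is bonded to an outer oxygen that holds a hydrogen. On the right, O9 stands on C4 as the hydroxyl oxygen of a carboxylic acid, and O6 stands on C1, still bonded to that outer oxygen. O9 and O6 have traded places between the two carbons. The methyl group, the carbonyl oxygen and the bond between O6 and its outer oxygen appear on both sides as drawn. The reacting atoms C1, O9, C4 and O6 form a ring of four atoms at the transition state.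

Three things are open: where the transition state lies, how high it stands, and in what order the four bonds change. Two conventions come in here. The level is B3LYP-D3(BJ)/def2-SVP in the gas phase and the energies are given in electronic energy, unless something else is named; a barrier is counted from the minimum at the reactant end of the path. The bond orders are of Wiberg's kind, in the IAO basis.

Where on the way from C1-O9 and C4-O6 to C1-O6 and C4-O9 does the transition state lie? The transition state lies at 68% of the stretch of the path in which the bonds change. The atoms to watch there are C1 and C4, each with one bond to O9 and one to O6 in play. In the calculation, at 68% of the stretch of the path in which the bonds change the electronic energy at B3LYP-D3(BJ)/def2-SVP in the gas phase is 99.6 kcal/mol above the minimum at the reactant end of the path, with C1-O6 at 1.93 Å (bond order 0.36), C4-O9 at 2.01 Å (0.26), C1-O9 at 1.82 Å (0.47), C4-O6 at 2.17 Å (0.15).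

How high is that barrier? The climb comes out as a 99.6 kcal/mol barrier in electronic energy above the minimum at the reactant end of the path at B3LYP-D3(BJ)/def2-SVP in the gas phase. Beside it stands a 98.9 kcal/mol barrier in electronic energy above the minimum at the reactant end of the path at ωB97M-V/def2-TZVP//B3LYP-D3(BJ)/def2-SVP in the gas phase.

How far have the bond changes come at the saddle point? Judged by how far the bond changes have come at the transition state, 50% on average (under 40% early, over 60% late), the transition state is central; the per cent of the stretch says where it lies on the way, which is another measure.

Do the four bonds change together or one after the other? Along the path C4-O6 changes before C1-O6. Along the path C1-O9 lags behind C4-O6, and along the path C4-O9 lags behind C4-O6. The path runs in two stages through a single transition state, with no minimum between them.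

Then the new bonds C1-O6 and C4-O9 come into view: at 98% of the stretch of the path in which the bonds change the electronic energy at B3LYP-D3(BJ)/def2-SVP in the gas phase is 21.9 kcal/mol above the minimum at the reactant end of the path, with C1-O6 at 1.41 Å (bond order 0.95), C4-O9 at 1.49 Å (0.90), C1-O9 at 2.24 Å (0.03), C4-O6 at 2.41 Å (0.03).

At 98% of that stretch the path is not yet at its end: the energy there lies 26.9 kcal/mol above the minimum at the product end of the path. The calculation gives a -5.0 kcal/mol reaction energy in electronic energy between the minima at the two ends of the path at B3LYP-D3(BJ)/def2-SVP in the gas phase.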